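Which groups sit on or next to the reacting atoms? The step is drawn as `COC(=O)OC[CH2:3][C:5](=O)[CH:6]=[N+:1]=[N-:9]>>COC(=O)OC[CH2:3][CH:6]=[C:5]=O.[N:1]#[N:9]`.

The step drawn here, read from left to right, is a Wolff rearrangement.

What is the molecule on the reactant side? `COC(=O)OC[CH2:3][C:5](=O)[CH:6]=[N+:1]=[N-:9]` is a diazo ketone. Its carbonyl carbon C5 holds the methylene C3 on one side and C6 on the other. C6 bears one hydrogen and the diazo group, with N1 bound to C6 and formally positive, and N9 at the end and formally negative. Beyond C3 stands a second methylene, whose oxygen belongs to a methyl carbonate.

What stands on the product side? There are two molecules: `COC(=O)OC[CH2:3][CH:6]=[C:5]=O`, a ketene, and `N#N`, dinitrogen. In the ketene, C6 carries one hydrogen and C3, and C5 is bound to its oxygen and to C6.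

Which bonds are new and which are gone? C3-C6 is the new bond. C3-C5 and C6-N1 are gone. C5-C6 rises to a double bond. N1-N9, drawn double in the diazo group, is a triple bond in dinitrogen.

By reaction energy is meant the difference between the separate, relaxed molecules of the two sides; all energies are electronic energies in the gas phase; only the level of the energy changes: the geometries are those of B3LYP-D3(BJ)/def2-SVP.

This step's reaction energy is -32.2 kcal/mol at M06-2X/def2-TZVP and -33.8 kcal/mol at ωB97M-V/def2-TZVP; the shift is -1.6 kcal/mol.

Among the 110 steps counted for this class, the median shift is -1.4 kcal/mol and eight of ten fall between -1.6 kcal/mol and -1.2 kcal/mol; among those counted, this step lies at the lower end of that span.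

With a further step of this class in hand, the reaction energy at ωB97M-V/def2-TZVP is estimated as the one at M06-2X/def2-TZVP less 1.4 kcal/mol, with a margin of 0.2 kcal/mol, as far as that span reaches from the median; the margin tells how well the one level can stand in for the other in this class, not how accurate either is.

Worked on this step, -32.2 kcal/mol less 1.4 kcal/mol makes -33.6 kcal/mol; at ωB97M-V/def2-TZVP the calculation gives -33.8 kcal/mol; the difference, 0.2 kcal/mol, is inside the margin.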